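Bonds to be made and broken, read off `O=[N+]([O-])c1cccc([C@:1]2(C(F)(F)F)[CH2:3][C:5](=O)[O:7]2)c1>>O=[C:5]=[O:7].O=[N+]([O-])c1cccc([C:1](C(F)(F)F)=[CH2:3])c1`: C3-C5 and C1-O7 break, C3-C1 rises to a double bond, and O7-C5 rises to a double bond. The step drawn here, read from left to right, is a loss of carbon dioxide from a beta-lactone ([2+2] cycloreversion to an alkene).

Start with the reactant, `O=[C:5]1[CH2:3][C@:1](c2cccc([N+](=O)[O-])c2)(C(F)(F)F)[O:7]1`. Its core is a four-membered ring of C1, C3, C5 and O7: three ring carbons and one ring oxygen. C5 is the carbonyl carbon of the lactone. It carries an exocyclic oxygen by a double bond, and its two ring bonds go to C3 and O7. C3 is a plain methylene carbon with two hydrogens, joined to C1 and C5. C1 is the quaternary carbon of the ring and the one stereocentre as drawn. Beyond its ring bonds to C3 and O7, it bears a trifluoromethyl group and an aryl ring. That aryl ring carries a nitro group meta to the point of attachment at C1. The trifluoromethyl group, the nitro group and the aryl ring come through the step with their own bonds as drawn on both sides.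

The ring gives two molecules. One is `O=[C:5]=[O:7]`, carbon dioxide, in which C5 holds O7 and the former carbonyl oxygen, each by a double bond. The other is the alkene `[CH2:3]=[C:1](c1cccc([N+](=O)[O-])c1)C(F)(F)F`: its new double bond joins C3 and C1, C3 is now a methylene end, and C1 bears the trifluoromethyl group and the aryl ring and is a stereocentre no more.

Barriers from the reactant at its lowest located minimum, in electronic energy, in the gas phase, on geometries optimised at B3LYP-D3(BJ)/def2-SVP. At M06-2X/def2-TZVP this step's barrier is 48.2 kcal/mol, at ωB97M-V/def2-TZVP 47.6 kcal/mol: a move by -0.6 kcal/mol. Among the 167 steps of its class computed alike the median move is -0.6 kcal/mol; between -1.2 kcal/mol and 0.0 kcal/mol lie eight of ten: this step lies inside that span. In eight of ten or more of these steps the class's median, added to the barrier at M06-2X/def2-TZVP, gave the barrier at ωB97M-V/def2-TZVP to within 0.6 kcal/mol: on a next step of the class computed alike allow for that much. On this step itself 48.2 kcal/mol with the median added gives 47.6 kcal/mol, 0.0 kcal/mol from the 47.6 kcal/mol at ωB97M-V/def2-TZVP: within that allowance; without the median added the miss is 0.6 kcal/mol; this step is itself among the 167 steps counted.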